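Two bonds have to form when `O=C1CC[N+:5](=[CH2:1])[N-:4]1` meets `CO[C:2]#[CH:7]`: the methylene carbon C1 and the ring nitrogen N4 each bond to one carbon of the triple bond. In the same step, C1-N5 drops to a single bond. C2-C7 is drawn triple in the reactant and double in the product. The ring of `[CH2:1]=[N+:5]1CCC(=O)[N-:4]1` has five atoms, among them a carbonyl carbon and two methylene carbons. N4 stands next to the carbonyl carbon and carries the formal negative charge, while N5 carries the formal positive charge and the exocyclic carbon C1. The triple bond has two different ends: C2 carries the methoxy group and is the substituted carbon, and C7 carries a hydrogen. Two pairings of these ends are open.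

On the substituted carbon at carbon path, drawn as `O=C1CC[N+:5](=[CH2:1])[N-:4]1.CO[C:2]#[CH:7]>>CO[C:2]1=[CH:7][N:4]2C(=O)CC[N:5]2[CH2:1]1`, C1-C2 and N4-C7 form, and the product is `COC1=CN2C(=O)CCN2C1`. On the substituted carbon at nitrogen path, drawn as `O=C1CC[N+:5](=[CH2:1])[N-:4]1.CO[C:2]#[CH:7]>>CO[C:2]1=[CH:7][CH2:1][N:5]2CCC(=O)[N:4]21`, C1-C7 and N4-C2 form, and the product is `COC1=CCN2CCC(=O)N12`. Either product carries two fused five-membered rings. The atoms of the two products are the same, and only the placing of the methoxy-bearing carbon differs. What do the two transition states look like? How far has each new bond come in each of them? How high is each barrier, and which of the two pairings has the lower one?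

The progress of each bond is read from its bond order, and bond orders are Wiberg bond orders in the IAO basis, at B3LYP-D3(BJ)/def2-SVP. For the pairing of C1 with C2, the optimised structure has lengths of 2.16 Å for C1-C2 and 2.38 Å for N4-C7 at the transition state of the substituted carbon at carbon path. In bond order, C1-C2 has made 32% of its change in bond order, and N4-C7 has made 21% of its change in bond order. For the pairing of C1 with C7, the optimised structure has lengths of 2.14 Å for C1-C7 and 2.53 Å for N4-C2 at the transition state of the substituted carbon at nitrogen path. In bond order, C1-C7 has made 34% of its change in bond order, and N4-C2 has made 15% of its change in bond order.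

Both paths set out from the same two structures, and the next question is how high each barrier stands. For all the energies that come now, the level is ωB97M-V/def2-TZVP//B3LYP-D3(BJ)/def2-SVP in the gas phase, the energies are given in electronic energy and a barrier is counted from the separated molecules, unless something else is named. Set side by side in the calculation, from the substituted carbon at carbon path to the substituted carbon at nitrogen path the barrier in electronic energy above the separated molecules at ωB97M-V/def2-TZVP//B3LYP-D3(BJ)/def2-SVP in the gas phase goes down by 3.8 kcal/mol, from 9.9 kcal/mol to 6.1 kcal/mol. On these two barriers, the substituted carbon at nitrogen path is favoured over the substituted carbon at carbon path, of the paths computed.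

What sets the two transition states apart? A look at their place along each path comes next: the transition state is early in both paths. How evenly do the two new bonds grow on the pairing of C1 with C7? In the computed structure, at the transition state of the substituted carbon at nitrogen path, N4-C2 is less advanced than C1-C7. Do the two products differ in energy? The reaction energy in electronic energy between the separate, relaxed molecules of the two sides at ωB97M-V/def2-TZVP//B3LYP-D3(BJ)/def2-SVP in the gas phase on the substituted carbon at carbon path, -66.4 kcal/mol, and that on the substituted carbon at nitrogen path, -66.1 kcal/mol, are about the same. One last question concerns the method used for the geometries, and what barriers it gives by itself: the barrier in electronic energy above the separated molecules at B3LYP-D3(BJ)/def2-SVP in the gas phase on the substituted carbon at carbon path, 5.8 kcal/mol, is higher than that on the substituted carbon at nitrogen path, 0.3 kcal/mol.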